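I start with what the forecaster could see. It had the two structures, the list of bonds that change, the method and the question. It had no energy, no length, no charge. I take the same view for now.

The reactant is `N#C[c:7]1[n:3][cH:8][cH:9][nH:6]1`. A five-membered ring, two nitrogens, a cyano group on C7. N6 carries the hydrogen. The product is `[H]/[N:6]=[CH:9]\[CH:8]=[N+:3]=[C:7]=C=[N-]`, an open chain. C7-N6 breaks. That opens the ring. As drawn, C9-N6 rises to a double bond, and C8-C9 drops to a single bond. C7 ends up in a cumulated chain that runs from N3 into the former cyano group. Formal charges appear, plus on N3 and minus on the terminal nitrogen. I see no new bond anywhere.

Now the forecast. The forecaster reasoned that a ring bond would be lost with nothing new to pay for it. It thought the stabilisation of the cyclic pi system would be lost along with that bond. The forecaster judged that the charge-separated open chain should lie high above the ring. The transition state was therefore expected to sit toward the product side, and the breaking bond should already be long there. The forecaster argued that the cyano group would take up the electron pair left on C7, and it thought this would ease the cost without removing it. From there it guessed a barrier, a position and a length.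

Next, the calculation. I look at the geometry before anything else. The calculation gives C7-N6 at 1.38 Å at the reactant end of the path and C7-N6 at 2.28 Å at the transition state. How much bond is left there? A word on definitions: the charges are IAO charges and the bond orders are of Wiberg's kind, in the IAO basis, at B3LYP-D3(BJ)/def2-SVP. The calculation leaves a bond order of 0.39 for C7-N6 at the transition state, and C7-N6 has made 72% of its change in bond order. The neighbours come out with a bond order of 1.84 for C7-N3, a bond order of 1.63 for C9-N6 and a bond order of 1.29 for C8-C9. The charges come next. The calculation puts a charge of 0.14 e on C7 at the reactant end of the path and a charge of -0.21 e on N6. At the saddle point it finds a charge of 0.03 e on C7 at the transition state and a charge of -0.38 e on N6. As for the course of it, the path has a single stage.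

Now I need energies, and a convention for them: unless something else is named, an energy here is an electronic energy at ωB97M-V/def2-TZVP on geometries from B3LYP-D3(BJ)/def2-SVP in the gas phase, and a barrier is counted from the minimum at the reactant end of the path. The calculation gives an 84.2 kcal/mol barrier in electronic energy above the minimum at the reactant end of the path at ωB97M-V/def2-TZVP//B3LYP-D3(BJ)/def2-SVP in the gas phase. For the whole step it gives a reaction energy of 70.0 kcal/mol in electronic energy between the minima at the two ends of the path at ωB97M-V/def2-TZVP//B3LYP-D3(BJ)/def2-SVP in the gas phase.

I go through the guesses one at a time. On the length: the blind forecast of 2.15 Å for C7-N6 at the transition state came out 0.13 Å too short, which counts as a hit. On the position: the blind forecast that the transition state would be late holds: this is a late transition state. On the height: the blind forecast of 65.0 kcal/mol for the barrier in electronic energy above the minimum at the reactant end of the path at ωB97M-V/def2-TZVP//B3LYP-D3(BJ)/def2-SVP in the gas phase came out 19.2 kcal/mol too low.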